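The step `C=[C:7]1N(C)[CH:5]1[N:6]=[C:9]=N>>[H]/N=[C:9]1\[N:6]=[CH:5]N(C)[C:7]1=C` has one bond to make, C9-C7, and one to break, C7-C5. The steps of its class are taken from two public data sets and computed anew: those in which the same pattern of bonds between the same elements forms, breaks and changes in order. The reactant `C=[C:7]1[CH:5]([N:6]=[C:9]=N)N1C` is an aziridine: a three-membered ring of C5, C7 and one nitrogen. That ring nitrogen bears a methyl group and is bonded to both C5 and C7. C7 is a ring carbon with a double bond to an exocyclic methylene group, so it carries no hydrogen. C5, the other ring carbon, bears one hydrogen and a carbodiimide group, attached through N6. In that group N6 is doubly bonded to the central carbon C9, and C9 is doubly bonded to a terminal nitrogen that carries one hydrogen. C9 therefore has two double bonds and no substituent beyond its two nitrogens. The chain C7, C5, N6, C9 links the two ends of the new bond. C9-C7 joins the central carbon of the carbodiimide group to the ring carbon that holds the methylene group. C7-C5 breaks, and the three-membered ring opens. At the saddle point the reacting atoms C5, N6, C9 and C7 form a ring of four atoms. C5-N6 rises to a double bond, and C9-N6 drops to a single bond. The product `[H]/N=[C:9]1\[N:6]=[CH:5]N(C)[C:7]1=C` holds a new five-membered ring of C5, N6, C9, C7 and the methylated nitrogen, with C9 now bearing an exocyclic imine group whose nitrogen carries the hydrogen. Both barriers are electronic energies in the gas phase, counted from the minimum at the reactant end of the path, on geometries from B3LYP-D3(BJ)/def2-SVP. This step's barrier is 56.7 kcal/mol at B3LYP/def2-SVP and 55.4 kcal/mol at B3LYP-D3(BJ)/def2-SVP: it moves by -1.3 kcal/mol. The class's own record, 135 steps computed alike: a median move of -0.6 kcal/mol, eight of ten from -1.4 kcal/mol to +0.3 kcal/mol: this step lies inside that span. Add the class's median to a barrier at B3LYP/def2-SVP: in eight of ten or more of these steps the sum lay within 0.9 kcal/mol of the barrier at B3LYP-D3(BJ)/def2-SVP; on a next step of the class allow for as much. This step's own sum, 56.1 kcal/mol, misses its barrier at B3LYP-D3(BJ)/def2-SVP by 0.7 kcal/mol: within the allowance; with nothing added the two barriers lie 1.3 kcal/mol apart; this step is itself among the 135 steps counted.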